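When the ring radical of the substrate adds to the acrylonitrile, how long is the new bond at the transition state, and how high is the barrier?

The reaction as drawn is `[CH:3]1N(c2ccc(cc2)[C@@H](C)NC(=O)c2n(C)nc(-c3ccccc3)c2)C(CC1)=O.[CH2:4]=[CH:7]C#N>>c1cc(ccc1[C@H](NC(c1cc(-c2ccccc2)nn1C)=O)C)N1[C@H:3](CCC1=O)[CH2:4][CH:7]C#N`.

The step is an attack of a carbon radical on an alkene bearing an acceptor group.

The substrate holds a five-membered ring of one nitrogen and four carbons, with a carbonyl group beside the nitrogen. That nitrogen also bears a benzene ring. The unpaired electron stands on C3, the ring carbon bonded to the nitrogen on the side away from the carbonyl group. C3 carries one hydrogen. The side chain on the benzene ring, with its amide group and its pyrazole ring, holds none of the reacting atoms. In the acrylonitrile, C4 is the methylene end of the alkene, and C7 carries the cyano group and one hydrogen.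

One new bond is drawn, C3-C4, and no bond breaks. C4-C7 drops to a single bond. In the product the unpaired electron stands on C7, next to the cyano group, and C3 is a stereocentre.

How long is the new bond at the saddle point, and how long is the alkene bond there? The computed structure shows a C3-C4 distance of 2.27 Å at the saddle and C4-C7 at 1.36 Å at the saddle point. For comparison, the alkene carbons show a C4-C7 distance of 1.33 Å at the start of the path. The new radical shows a C3-C4 length of 1.54 Å at the path's product end and C4-C7 at 1.49 Å in the path's last minimum.

What is the barrier, and where does the step finish? For the energies, the scale is gas-phase electronic energy, from the partners' complex. OrbMol v2 (a neural network potential) produced geometries and energies. The addition of C3 to C4 faces a 7.9 kcal/mol barrier. The step as a whole comes out with a reaction energy that comes to -19.4 kcal/mol from one end of the path to the other. A single arrangement and conformer of the partners was followed, and a lower one may exist. The potential imitates ωB97M-V/def2-TZVPD.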